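`[CH:7]#[N+:3][CH2-:1].Fc1c(F)c(F)c([C:5]#[CH:4])c(F)c1F>>Fc1c(F)c(F)c([C:5]2=[CH:4][CH2:1][N:3]=[CH:7]2)c(F)c1F`

`[CH:7]#[N+:3][CH2-:1].COC(=O)c1ccc([C:5]#[CH:4])cc1>>COC(=O)c1ccc([C:5]2=[CH:4][CH2:1][N:3]=[CH:7]2)cc1`

Taken from left to right as drawn, the one reaction is a 1,3-dipolar cycloaddition of a nitrile ylide to an alkyne and so is the other.

Same in both, the pentafluorophenyl member and the 4-(methoxycarbonyl)phenyl member: the left-hand side is the nitrile ylide `[CH:7]#[N+:3][CH2-:1]` plus a terminal alkyne. In the ylide, N3 stands between C7, which carries one hydrogen, and C1, a methylene end; N3 has a formal plus charge and C1 a formal minus charge. In the alkyne, C4 carries the hydrogen and C5 carries the aryl group. The right-hand side of each reaction is one uncharged molecule with a five-membered ring. Read round, that ring is C5, C4, C1, N3, C7 and back to C5.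

New on the right-hand side are C7-C5 and C1-C4, the two bonds that form. No bond is gone outright. C5-C4 is triple on the left-hand side and double on the right-hand side, and the carbon-nitrogen triple bond of the ylide is a double bond in the ring. The formal charges are gone.

The changed group is the one on C5, an atom whose bonds change. On the left-hand side it sits on an alkyne carbon; on the right-hand side it sits on a ring carbon that holds the new bond to C7 and the double bond to C4. In the pentafluorophenyl member, five fluorines take every open position of the benzene ring, two of them on the carbons flanking the attachment carbon. In the 4-(methoxycarbonyl)phenyl member, the ester group stands further off, at the position opposite the attachment carbon.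

A reaction energy is, for both members, the difference between the separate, relaxed molecules of the two sides, left-hand side subtracted from right-hand side; the reaction energies compared come from the single level B3LYP-D3(BJ)/def2-SVP, for the gas phase; which member has the lower, that is the more negative, reaction energy is said only for differences above 1.0 kcal/mol; the four numbers rest on the structures optimised at B3LYP-D3(BJ)/def2-SVP, on which the harmonic frequencies are computed at the same level; each free energy is that of ideal gases at 1 atm and 298.15 K; a product that is one molecule has less free motion than the two reactants had, and only the free energy counts that loss of entropy.

The reaction energies in electronic energy are -93.8 kcal/mol (the pentafluorophenyl member) and -92.1 kcal/mol (the 4-(methoxycarbonyl)phenyl member): the pentafluorophenyl member is lower in reaction energy by 1.7 kcal/mol.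

For the reaction energy in free energy the calculation returns -75.1 kcal/mol for the pentafluorophenyl member and -73.3 kcal/mol for the 4-(methoxycarbonyl)phenyl member: the pentafluorophenyl member is lower in reaction energy by 1.8 kcal/mol.

The difference, the 4-(methoxycarbonyl)phenyl member's reaction energy less the pentafluorophenyl member's, is itself a reaction energy: that of a formal exchange, the 4-(methoxycarbonyl)phenyl member's reaction run forwards and the pentafluorophenyl member's run backwards.

The shifts from electronic energy to free energy are +18.7 kcal/mol (the pentafluorophenyl member) and +18.8 kcal/mol (the 4-(methoxycarbonyl)phenyl member); the difference reads +1.7 kcal/mol in electronic energy and +1.8 kcal/mol in free energy and so changes by 0.1 kcal/mol.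

In this class, where 175 pairs of 187 reactions are counted, a reaction energy shifts by 19.3 kcal/mol in the median, a difference by 0.4 kcal/mol (sizes only); eight in ten differences change by 0.8 kcal/mol at most; for the 99 pairs that can be ranked in electronic energy, the ranking in free energy is the same in 82, reversed in none and too close to call in 17; this pair was itself counted.

If a further pair from the class is to be judged, take the difference in free energy to be its value in electronic energy: within 0.8 kcal/mol of that value eight times out of ten; of the 99 ranked pairs the ranking survives in 82; the 0.4 kcal/mol of a difference compares with 19.3 kcal/mol for a reaction energy on its own: at least double; what is measured is the change of the kind of energy, not the error of the harmonic treatment.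

Carried over unchanged, this pair's difference would be off by 0.1 kcal/mol, within the 0.8 kcal/mol allowed; the pentafluorophenyl member stays the lower member, in electronic energy and in free energy.

How often such an estimate holds was counted on some computed cases of the class; for further cases it may hold less often.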